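One bond has to be made and two have to be broken in `O=[C:1]([CH:2]=[N+:5]=[N-:6])[CH2:8]Cc1cc(F)cc(F)c1>>[N:6]#[N:5].O=[C:1]=[CH:2][CH2:8]Cc1cc(F)cc(F)c1`: C8-C2 forms, C8-C1 breaks and C2-N5 breaks. The reactant is a diazo ketone. Its carbonyl carbon C1 carries the oxygen, the methylene carbon C8 and the diazo carbon C2, and C2 carries one hydrogen and the nitrogen pair N5 and N6. As drawn, N5 bears a formal positive charge and N6 a formal negative charge. C8 continues through a second methylene group to a phenyl ring with two fluorine atoms, each meta to the chain; no bond of that ring changes. Each labelled atom can now be taken in turn. C8 keeps its two hydrogens and its bond to the second methylene group, and it exchanges C1 for C2 as its partner, so C8 migrates between two neighbouring carbons. C2 gives up N5 and receives C8, so it still has three neighbours: C1, its hydrogen and C8. C1 gives up C8 and keeps two neighbours, the oxygen and C2. C1-C2, a single bond as drawn in the reactant, rises to a double bond. The carbon-oxygen double bond stands in both structures, so C1 bears two double bonds in the product, the cumulated arrangement of a ketene. N5-N6 rises to a triple bond, and the pair leaves as dinitrogen, a neutral molecule with no formal charges. The carbon skeleton is rearranged and keeps its length: the reactant's sequence runs C2, C1, C8 and the product's runs C1, C2, C8, so the carbon bearing the oxygen moves from an inner position to the end of the chain. How high is the saddle point that connects these structures?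

No structure was relaxed in a solvent: each number there rests on single points at the gas-phase geometries and is set against the gas phase; energies are electronic, at B3LYP-D3(BJ)/def2-SVP, the barrier counted from the minimum at the reactant end of the path; 0.5 kcal/mol or less counts as about the same. The calculation gives this step a barrier of 43.6 kcal/mol in the gas phase. The conductor-like model lowers the barrier by 0.5 kcal/mol in acetonitrile and lowers it by 0.3 kcal/mol in toluene: both count as about the same as in the gas phase. SMD raises the barrier by 0.2 kcal/mol in acetonitrile and raises it by 0.8 kcal/mol in toluene: the first counts as about the same as in the gas phase. Between the conductor-like model and SMD the barrier differs most for toluene: by 1.1 kcal/mol, SMD's being the higher. The charges are IAO charges. The labelled atoms are the carbonyl carbon C1, the diazo carbon C2, the methylene carbon C8 and the two diazo nitrogens N5 and N6, where C8-C2 forms, C8-C1 breaks, C2-N5 breaks, C1-C2 rises to a double bond and N5-N6 rises to a triple bond. Signs aside, the labelled atoms bear 0.34 e less charge at the transition state than at the reactant end of the path. In every 100 steps computed alike whose labelled atoms bear over 0.10 e less charge, signs aside, at the transition state, acetonitrile in the conductor-like model lowers the barrier in 31, raises it in 32 and leaves it about the same in 37: this step belongs to the 37 with about the same barrier; in SMD acetonitrile leaves this step's barrier about the same. With the geometries unchanged, a better level, ωB97M-V/def2-TZVP, gives this step a gas-phase barrier of 33.2 kcal/mol.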